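Trace the step `[CH2:2]=[O+:7][O-:3].CC(=O)O[CH:8]=[C:9](C)C>>CC(=O)O[C@@H:8]1[CH2:2][O:7][O:3][C:9]1(C)C` along its path from the reactant end to the product end, locating its transition state and stating its barrier.

The structures come first. In `[CH2:2]=[O+:7][O-:3]` the methylene carbon C2 is doubly bonded to O7, which carries the formal positive charge, and O7 is bonded to the terminal O3, which carries the formal negative charge. In `CC(=O)O[CH:8]=[C:9](C)C` C8 carries one hydrogen and the acetoxy group, attached through its ester oxygen, and is doubly bonded to C9, which carries two methyl groups. Comparing the two sides of the arrow, two bonds form: C2-C8 joins the methylene carbon to the carbon bearing the acetoxy group, and O3-C9 joins the terminal oxygen to the carbon bearing the two methyl groups. C2-O7 drops to a single bond, and C8-C9 drops to a single bond. The oxygen-oxygen bond remains in the ring. Both formal charges are gone in `CC(=O)O[C@@H:8]1[CH2:2][O:7][O:3][C:9]1(C)C`, a five-membered ring with two adjacent oxygen atoms, the acetoxy group on one ring carbon and the two methyl groups on the neighbouring ring carbon. As drawn, from left to right, this step is a 1,3-dipolar cycloaddition of a carbonyl oxide to an alkene.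

What the drawing leaves open is the course of the path: the positions of these atoms along it, the place of the transition state and the height of the barrier. For the numbers, two conventions apply. Unless something else is named, an energy here is an electronic energy at B3LYP-D3(BJ)/def2-SVP in the gas phase, and a barrier is counted from the complex of the two partners. Bond orders are Wiberg bond orders in the IAO basis and charges are IAO charges.

The atoms to watch are C2 and C8 in one pair, O3 and C9 in the other: at 2% of the stretch of the path in which the bonds change the electronic energy at B3LYP-D3(BJ)/def2-SVP in the gas phase is 1.2 kcal/mol above the complex of the two partners, with C2-C8 at 2.70 Å (bond order 0.08), O3-C9 at 2.71 Å (0.06).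

Where does the transition state lie? The transition state comes at 30% of the stretch of the path in which the bonds change. How far have the changing bonds come at that point? Judged by how far the bond changes have come at the transition state, 20% on average (under 40% early, over 60% late), the transition state is early; the per cent of the stretch says where it lies on the way, which is another measure.

How high is the barrier from the complex? The climb comes out as a barrier in electronic energy above the complex of the two partners at B3LYP-D3(BJ)/def2-SVP in the gas phase that comes to 2.8 kcal/mol, and beside it stands a barrier in electronic energy above the complex of the two partners at ωB97M-V/def2-TZVP//B3LYP-D3(BJ)/def2-SVP in the gas phase that comes to 4.2 kcal/mol. The path runs in one stage.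

Beyond the transition state, the same four atoms, C2, C8, O3 and C9, are the ones to read again: at 76% of the stretch of the path in which the bonds change the electronic energy at B3LYP-D3(BJ)/def2-SVP in the gas phase is 25.7 kcal/mol below the complex of the two partners, with C2-C8 at 1.70 Å (bond order 0.87), O3-C9 at 1.94 Å (0.66). At 76% of that stretch the path is not yet at its end: the energy there lies 31.8 kcal/mol above the minimum at the product end of the path. The calculation finds a reaction energy of -57.5 kcal/mol in electronic energy between the minima at the two ends of the path at B3LYP-D3(BJ)/def2-SVP in the gas phase.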